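In `[H]/N=[C:4](/C)[O:2][CH:1](C)C(C)C>>[H]/N=[CH:4]/C.CC(C)[C:1](C)=[O:2]`, C4 carries a methyl group and a doubly bonded nitrogen that bears a hydrogen of its own, while C1 carries a methyl group, an isopropyl group and H1. The class of this step gathers steps that start from one molecule, drawn from two public data sets and recomputed alike, in each of which, as here, a carbon-hydrogen bond forms, a carbon-hydrogen bond breaks, a carbon-oxygen bond breaks and a carbon-oxygen single bond becomes a double bond. The class takes in which changing bonds share an atom and leaves out all else in a structure; in size the members go up to 9 non-hydrogen atoms. The reactant is an imidate, and O2 is the oxygen that links C4 to C1. C1 is a secondary carbon with the branch of the isopropyl group directly beside it. Nothing in the drawing bears a formal charge, and a single molecule goes in. The hydrogen that moves is H1, the one on C1 itself, and it passes across to C4: C1-H1 breaks and C4-H1 forms. O2-C4 breaks, and this cuts the molecule in two. C1-O2 rises to a double bond. At the saddle point the reacting atoms C1, O2, C4 and H1 form a ring of four atoms. Two molecules come out: an imine in which C4 now bears the former H1, and methyl isopropyl ketone, in which O2 is the carbonyl oxygen on C1. Gas phase, electronic energies, barriers from the minimum at the reactant end of the path; the geometries come from B3LYP-D3(BJ)/def2-SVP. The barrier of this step: 77.6 kcal/mol at B3LYP-D3(BJ)/def2-SVP; 80.0 kcal/mol at ωB97M-V/def2-TZVP; the move, +2.4 kcal/mol. The class's own record, 64 steps computed alike: a median move of +2.5 kcal/mol, eight of ten from +1.3 kcal/mol to +4.9 kcal/mol: this step lies inside that span. The barrier at ωB97M-V/def2-TZVP of a next step computed alike is estimated by its barrier at B3LYP-D3(BJ)/def2-SVP with the class's median added, give or take 2.4 kcal/mol: in the class itself that held for eight of ten or more of the steps. This step's own barriers, 77.6 kcal/mol at B3LYP-D3(BJ)/def2-SVP and 80.0 kcal/mol at ωB97M-V/def2-TZVP, differ by 2.4 kcal/mol; with the median added the sum reads 80.1 kcal/mol and misses by 0.1 kcal/mol: within the allowance. This step is itself among the 64 steps counted.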